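Start at the reactant end of the path, with every bond still as drawn on the left of the arrow. The step on the table is `COC(=O)C[N+:6](=[CH2:7])[O-:4].C1C[CH:5]=[CH:1]O1>>COC(=O)C[N:6]1[CH2:7][C@H:1]2OCC[C@H:5]2[O:4]1`.

The nitrone is `COC(=O)C[N+:6](=[CH2:7])[O-:4]`. N6 carries the formal plus charge and O4 the formal minus charge, C7 is a methylene end double-bonded to N6, and the side chain on N6 ends in a methyl ester group. The alkene is `C1C[CH:5]=[CH:1]O1`, a five-membered ring with one oxygen in it. Its double bond joins C1 and C5, and C1 is the carbon attached to the ring oxygen.

The step drawn here, read from left to right, is a 1,3-dipolar cycloaddition of a nitrone to an alkene.

Reading across the arrow, two bonds form: C7-C1 and O4-C5. C7-N6 drops to a single bond, and C1-C5 drops to a single bond. The product is `COC(=O)C[N:6]1[CH2:7][C@H:1]2OCC[C@H:5]2[O:4]1`. Its new five-membered ring runs through N6, C7, C1, C5 and O4, and it shares C1 and C5 with the old ring. In that product N6 and O4 carry no formal charge, and the side chain with the ester group stays on N6.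

The path in the calculation is the endo one: the ring that holds C1 and C5 points to the side of N6, the middle atom of the dipole. The path has a single stage.

Two conventions are needed for reading the numbers. For the energies, unless something else is named, an energy here is an electronic energy at B3LYP-D3(BJ)/def2-SVP in the gas phase and a barrier is counted from the complex of the two partners. For the bonds, bond orders are Wiberg bond orders in the IAO basis and charges are IAO charges.

Now put a ruler on C7-C1 and O4-C5: once 2% of the stretch of the path in which the bonds change lies behind, the electronic energy at B3LYP-D3(BJ)/def2-SVP in the gas phase has come to 8.8 kcal/mol above the complex of the two partners; C7-C1 measures 2.67 Å (bond order 0.06), O4-C5 measures 2.62 Å (0.05).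

Where does the transition state lie? 45% of the stretch of the path in which the bonds change lies before the transition state.

How high does a chemist planning this reaction have to climb to reach it? The calculation gives a barrier of 19.2 kcal/mol above the complex of the two partners, in electronic energy at B3LYP-D3(BJ)/def2-SVP in the gas phase. Beside it stands a barrier of 21.8 kcal/mol above the complex of the two partners, in electronic energy at ωB97M-V/def2-TZVP//B3LYP-D3(BJ)/def2-SVP in the gas phase.

How far have the bond changes come at that saddle point? Judged by how far the bond changes have come at the transition state, 37% on average (under 40% early, over 60% late), the transition state is early; the per cent of the stretch says where it lies on the way, which is another measure.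

Now C7-C1 and O4-C5 again, on the other side of the saddle point: once 100% of the stretch of the path in which the bonds change lies behind, the electronic energy at B3LYP-D3(BJ)/def2-SVP in the gas phase has come to 18.5 kcal/mol below the complex of the two partners; C7-C1 measures 1.57 Å (bond order 0.95), O4-C5 measures 1.58 Å (0.87).

The point at 100% of that stretch is not the path's end: its energy stands 6.4 kcal/mol above the minimum at the product end of the path. The step as a whole comes out at a reaction energy of -24.9 kcal/mol between the minima at the two ends of the path, in electronic energy at B3LYP-D3(BJ)/def2-SVP in the gas phase.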